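The same two molecules can meet in two ways, and what differs is which carbon of the triple bond reaches the carbonyl carbon. The starting structures are `O=[C:5]=[C:4](F)F` and `CC[C:7]#[C:3]OC(C)=O`. The molecule with the fluorines has both of them on C4, and C5 carries the oxygen, with C4 and C5 doubly bonded. In the other molecule C3 and C7 share a triple bond; C7 carries the ethyl group and C3 carries the oxygen of the acetate group.

Each path forms two bonds and closes a ring of four carbons. The heavier-group carbon to carbonyl carbon path is drawn as `O=[C:5]=[C:4](F)F.CC[C:7]#[C:3]OC(C)=O>>CC[C:7]1=[C:3](OC(C)=O)[C:5](=O)[C:4]1(F)F`. Here C5-C3 forms and C4-C7 forms. The lighter-group carbon to carbonyl carbon path swaps the partners, as in `O=[C:5]=[C:4](F)F.CC[C:7]#[C:3]OC(C)=O>>CC[C:7]1=[C:3](OC(C)=O)[C:4](F)(F)[C:5]1=O`. Here C5-C7 forms and C4-C3 forms. On either path C4-C5 drops to a single bond, and C3-C7 ends as a double bond in the ring. The two products, `CCC1=C(OC(C)=O)C(=O)C1(F)F` and `CCC1=C(OC(C)=O)C(F)(F)C1=O`, differ in where the ring carbonyl stands: beside the acetate-bearing carbon in the one, beside the ethyl-bearing carbon in the other.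

That leaves open questions. How far apart are the reacting carbons at each transition state? How high is each barrier? Do the two paths part at all on energy?

Start with the heavier-group carbon to carbonyl carbon path, where the calculation finds lengths of 2.85 Å for C4-C7 and 2.03 Å for C5-C3 at the transition state of the heavier-group carbon to carbonyl carbon path. On the lighter-group carbon to carbonyl carbon path, the optimised structure has lengths of 2.86 Å for C4-C3 and 1.99 Å for C5-C7 at the transition state of the lighter-group carbon to carbonyl carbon path. One definition is needed next: by bond order is meant the Wiberg bond order in the IAO basis, at B3LYP-D3(BJ)/def2-SVP. How far have the forming bonds come on each path? The two forming bonds have made 17% of their change in bond order on average at the transition state of the heavier-group carbon to carbonyl carbon path, and the two forming bonds have made 19% of their change in bond order on average at the transition state of the lighter-group carbon to carbonyl carbon path.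

Now the energy of reaching these structures. The level is ωB97M-V/def2-TZVP//B3LYP-D3(BJ)/def2-SVP in the gas phase, the energies are given in electronic energy and a barrier is counted from the separated molecules, unless something else is named. Set side by side, the barrier in electronic energy above the separated molecules at ωB97M-V/def2-TZVP//B3LYP-D3(BJ)/def2-SVP in the gas phase on the heavier-group carbon to carbonyl carbon path, 4.2 kcal/mol, and that on the lighter-group carbon to carbonyl carbon path, 4.1 kcal/mol, are about the same. As a gap, the barrier in electronic energy above the separated molecules at ωB97M-V/def2-TZVP//B3LYP-D3(BJ)/def2-SVP in the gas phase of the lighter-group carbon to carbonyl carbon path and that of the heavier-group carbon to carbonyl carbon path lie 0.1 kcal/mol apart, which counts as about the same. For the verdict between the two, the lighter-group carbon to carbonyl carbon path and the heavier-group carbon to carbonyl carbon path lie too close to name a winner.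

What sets the two transition states apart? Take the evenness of bond formation on each path. The synchronicity at the transition state of the heavier-group carbon to carbonyl carbon path, 0.34, is larger than that at the transition state of the lighter-group carbon to carbonyl carbon path, 0.26. Which new bond has come further on each path? At the transition state of the heavier-group carbon to carbonyl carbon path, C4-C7 is less advanced than C5-C3, and at the transition state of the lighter-group carbon to carbonyl carbon path, C5-C7 is further along than C4-C3. Where do these structures stand along their paths? The transition state is early in both paths.

And the two rings at the end of the paths? The reaction energy in electronic energy between the separate, relaxed molecules of the two sides at ωB97M-V/def2-TZVP//B3LYP-D3(BJ)/def2-SVP in the gas phase on the heavier-group carbon to carbonyl carbon path, -86.1 kcal/mol, and that on the lighter-group carbon to carbonyl carbon path, -86.0 kcal/mol, are about the same. For the method behind the structures themselves, the barrier in electronic energy above the separated molecules at B3LYP-D3(BJ)/def2-SVP in the gas phase on the heavier-group carbon to carbonyl carbon path, 0.1 kcal/mol, and that on the lighter-group carbon to carbonyl carbon path, -0.3 kcal/mol, are about the same.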